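Which groups sit on the reacting atoms of `CC(=O)[C:8]#[N+:1][O-:6].C[C:9](CO)=[CH2:5]>>CC(=O)[C:8]1=[N:1][O:6][C@@:9](C)(CO)[CH2:5]1`? As drawn, from left to right, this step is a 1,3-dipolar cycloaddition of a nitrile oxide to an alkene.

An acetyl group sits on C8, bonded through its carbonyl carbon. C8 is triply bonded to N1, and N1 is bonded to O6. As drawn, N1 carries a formal positive charge and O6 a formal negative charge. That is the nitrile oxide `CC(=O)C#[N+][O-]`.

What does the alkene carry? In `[CH2:5]=[C:9](C)CO` the double bond runs between C5 and C9. C5 is a methylene end with two hydrogens. C9 bears a methyl group and a hydroxymethyl group, whose hydroxyl group stands one carbon away from C9.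

Which atoms meet? The carbon end of the nitrile oxide meets the methylene end of the alkene: C8-C5 forms. The oxygen end meets the substituted carbon of the alkene: O6-C9 forms. Two bonds form, then, one between two carbons and one between oxygen and carbon.

What becomes of the multiple bonds? C8-N1 drops to a double bond. C5-C9 drops to a single bond. The formal charges on N1 and O6 are gone from the drawn product.

What is new in `CC(=O)[C:8]1=[N:1][O:6][C@@:9](C)(CO)[CH2:5]1`? A ring closes through C8, N1, O6, C9 and C5. C9 now bears O6 and C5 along with its methyl and hydroxymethyl groups, four different groups, and the product is drawn with one configuration at that centre. C8 bears the acetyl group, C5 and a double bond to N1.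

Electronic energies in the gas phase, barriers from the complex of the two partners; both levels on geometries from B3LYP-D3(BJ)/def2-SVP. The two molecules first bind to a complex that lies 9.4 kcal/mol below them at B3LYP-D3(BJ)/def2-SVP; from the separated molecules the saddle point stands at 0.2 kcal/mol: the barriers here count from the complex, where the climb starts. Keep basis-set superposition in mind: with a double-zeta basis, partners that sit close use each other's basis functions, so the complex and the saddle point both come out a few kcal/mol too low relative to the separated molecules.

+0.5 kcal/mol: by so much this step's barrier moves from B3LYP-D3(BJ)/def2-SVP, 9.6 kcal/mol, to B3LYP-D3(BJ)/def2-TZVP, 10.1 kcal/mol. For that change the class's median is +0.7 kcal/mol over 1,474 steps computed alike; eight of ten lie between +0.1 kcal/mol and +1.2 kcal/mol; this step lies inside that span. What to allow for on a next step of this class computed alike: 0.6 kcal/mol around the barrier at B3LYP-D3(BJ)/def2-SVP with the class's median added, as in eight of ten or more of these steps. For this step the sum is 10.3 kcal/mol and the barrier at B3LYP-D3(BJ)/def2-TZVP 10.1 kcal/mol: 0.2 kcal/mol apart, within the allowance; without the median added the miss is 0.5 kcal/mol; this step is itself among the 1,474 steps counted.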